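`CC[C:9]#[N+:3][CH2-:7].CCO[C:5]#[CH:6]>>CCO[C:5]1=[CH:6][CH2:7][N:3]=[C:9]1CC`

`CC[C:9]#[N+:3][CH2-:7].CC(C)[C:5]#[CH:6]>>CC[C:9]1=[N:3][CH2:7][CH:6]=[C:5]1C(C)C`

The two reactions drawn here belong to one class: read from left to right, each is a 1,3-dipolar cycloaddition of a nitrile ylide to an alkyne.

The single change between the two structures lies in the alkyne: the ethoxy member carries an ethoxy group on C5, bonded through its oxygen, and the isopropyl member carries an isopropyl group on C5, bonded through its central carbon. The nitrile ylide is the same molecule in each reaction, a chain of three reacting atoms: the methylene carbon C7 bears the formal negative charge, N3 bears the formal positive charge, and the nitrile carbon C9 bears an ethyl group. The alkyne is terminal in both members, with a hydrogen on C6. Two bonds form, C9-C5 and C7-C6, and the ends of the ylide close onto the two alkyne carbons. C5-C6 is a triple bond in the alkyne and a double bond in the product, and no bond is drawn as breaking outright. The varied group sits directly on a reacting atom: C5 takes the new bond to C9. Each product is a five-membered ring of C5, C6, C7, N3 and C9, with a ring methylene at C7, a carbon-nitrogen double bond at the ethyl-bearing C9, and the varied group still on C5.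

Two barriers that lie 1.0 kcal/mol or less apart count as too close to call; every barrier below is an electronic energy at B3LYP-D3(BJ)/def2-SVP; both media use one set of geometries, optimised in the gas phase; both members' barriers are counted from the separated molecules. The ethoxy member comes to a barrier of 4.5 kcal/mol in the gas phase, the isopropyl member to one of 5.8 kcal/mol: the two lie 1.3 kcal/mol apart, and the ethoxy member has the lower barrier. In a conductor-like polarizable continuum model of acetonitrile the calculation gives 6.4 kcal/mol for the ethoxy member and 7.5 kcal/mol for the isopropyl member: the ethoxy member has the lower barrier, by 1.1 kcal/mol. The barriers move by +1.9 kcal/mol for the ethoxy member and by +1.7 kcal/mol for the isopropyl member between the gas phase and the conductor-like model of acetonitrile; taken as the isopropyl member's barrier less the ethoxy member's, the gap is +1.3 kcal/mol in the gas phase and +1.1 kcal/mol in the conductor-like model of acetonitrile, a move of 0.2 kcal/mol. With 164 pairs of 191 reactions of this class counted, the sizes of the moves have these medians: 1.8 kcal/mol for a barrier, 0.5 kcal/mol for a gap; for eight of ten gaps the move is 0.9 kcal/mol or less; where the gap is called in the gas phase, in 113 pairs, the order holds in the conductor-like model of acetonitrile in 104, turns in none and is too close to call in 9; this pair is among those counted. Turning to a further pair of the class, what the gap is in the gas phase serves as the estimate in the conductor-like model of acetonitrile, and eight of ten stay within 0.9 kcal/mol of that; a barrier by itself moves by 1.8 kcal/mol in the median, at least twice as far as a gap (0.5 kcal/mol); the 0.9 kcal/mol comes from the spread of the gaps' moves and says nothing of the error of the continuum model. With 0.2 kcal/mol, the move of this pair's gap lies within the allowance of 0.9 kcal/mol; the pair's order holds: the ethoxy member has the lower barrier in the gas phase and in the conductor-like model of acetonitrile.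

How often such an estimate holds was counted on some computed cases of the class; for further cases it may hold less often.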